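Which bonds change in `COC(=O)O[C@H]1C[C@@H:1]2[N:6]=[N:5][C@@:2]1(C)[N:4]=[N:7]2>>COC(=O)O[C@H]1C[CH:1]=[N:6][N:5]=[C:2]1C.[N:7]#[N:4]`, and what barrier does this step have in two kinds of calculation? The step drawn here, read from left to right, is a retro-Diels-Alder loss of dinitrogen from the bicyclic adduct of an azine and an alkene. Two bonds have to be broken, C2-N4 and N7-C1, and no bond forms between atoms that are apart in the reactant. The reactant `COC(=O)O[C@H]1C[C@H:1]2[N:7]=[N:4][C@:2]1(C)[N:5]=[N:6]2` is a bicycle with C1 and C2 as bridgeheads, joined by three bridges of two atoms each. One bridge is N6 and N5, linked by a double bond, with N6 on C1 and N5 on C2. The second is N7 and N4, also doubly bonded, with N7 on C1 and N4 on C2. The third is a methylene group on C1 and a ring carbon on C2 that bears a methyl carbonate group through oxygen. The N4-N7 unit leaves as dinitrogen `[N:7]#[N:4]`, and N4-N7 rises to a triple bond. What remains is the one six-membered ring of `COC(=O)O[C@H]1C[CH:1]=[N:6][N:5]=[C:2]1C`. In it, C2-N5 rises to a double bond at the carbon that bears the methyl group, C1-N6 rises to a double bond at the carbon that bears a hydrogen, and N6-N5 drops to a single bond. Barriers from the reactant at its lowest located minimum, in electronic energy, in the gas phase, on geometries optimised at B3LYP-D3(BJ)/def2-SVP. At B3LYP/def2-SVP this step's barrier is 8.3 kcal/mol, at B3LYP-D3(BJ)/def2-SVP 8.5 kcal/mol: a move by +0.2 kcal/mol. Its class, 376 steps computed alike, has a median of +0.3 kcal/mol for that change, with eight of ten from +0.1 kcal/mol to +0.6 kcal/mol: this step lies inside that span. In the median the class hardly moves, by +0.3 kcal/mol: what matters is the allowance; the barrier at B3LYP-D3(BJ)/def2-SVP of a next step computed alike is estimated by its barrier at B3LYP/def2-SVP with the class's median added, give or take 0.3 kcal/mol: of the steps counted, eight of ten or more bear that out. This step itself: 8.3 kcal/mol at B3LYP/def2-SVP against 8.5 kcal/mol at B3LYP-D3(BJ)/def2-SVP, 0.2 kcal/mol apart; with the median added 8.6 kcal/mol, 0.1 kcal/mol apart: within the allowance. This step is one of the 376 steps counted.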